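`C[C:9]#[C:5]C.CC(=O)OC[S:7][OH:2]`

C9-H2 and C5-S7 have to be made and O2-H2 has to be broken, as you can read from `C[C:9]#[C:5]C.CC(=O)OC[S:7][OH:2]>>CC(=O)OC[S@:7](/[C:5](C)=[CH:9]/C)=[O:2]`. The step drawn here, read from left to right, is a syn addition of a sulfenic acid to an alkyne over five centres, giving the vinyl sulfoxide. What are the two partners? `C[C:9]#[C:5]C` is the alkyne: you have a carbon-carbon triple bond between C9 and C5, each of those two carbons carries one methyl group, and neither carries a hydrogen atom. `CC(=O)OC[S:7][OH:2]` is the sulfenic acid: S7 is bonded to O2, O2 carries H2, and the other substituent on S7 is a methylene group joined to the oxygen of an acetate ester. What is new in the product, `C/[CH:9]=[C:5](\C)[S@:7](=[O:2])COC(C)=O`? The link between C9 and C5 is drawn as a double bond, C5 bears S7 and its methyl group, and C9 bears the former H2 and its methyl group. S7 now bears C5, the methylene group and O2, the oxygen is drawn doubly bonded to sulfur, and the configuration at S7 is defined as drawn. Both barriers are electronic energies in the gas phase, counted from the separated molecules, on geometries from B3LYP-D3(BJ)/def2-SVP. The barrier of this step: 16.0 kcal/mol at B3LYP-D3(BJ)/def2-SVP; 22.2 kcal/mol at ωB97M-V/def2-TZVP; the move, +6.2 kcal/mol. Computed alike, 338 steps of its class show a median move of +6.1 kcal/mol; eight of ten moves range from +5.4 kcal/mol to +6.8 kcal/mol: this step lies inside that span. What carries over to a next step computed alike is the barrier at B3LYP-D3(BJ)/def2-SVP plus the class's median, with an allowance of 0.7 kcal/mol, as an estimate of the barrier at ωB97M-V/def2-TZVP: in eight of ten cases or more a counted step stayed within the allowance. This step's own barriers, 16.0 kcal/mol at B3LYP-D3(BJ)/def2-SVP and 22.2 kcal/mol at ωB97M-V/def2-TZVP, differ by 6.2 kcal/mol; the sum comes to 22.1 kcal/mol with the median, 0.1 kcal/mol away: within the allowance. This step is one of the 338 steps counted.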